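How high is the barrier of the step `[CH2:8]=[N+:3]=[N-:7].CC(=O)N=[C:6]=[S:9]>>CC(=O)/N=[C:6]1\[N:7]=[N:3][CH2:8][S:9]1`, how long are its two forming bonds at the transition state, and where on the path does that transition state lie?

At first sight the forecaster thought that N7 should attack C6. It reasoned that C6 should be a good acceptor because the acetyl group on the neighbouring nitrogen should pull electron density away from it. The forecaster assumed that sulfur would be soft and would carry little positive charge, so the forecaster expected C8-S9 to lag behind N7-C6. The forecaster pictured N7-C6 as short at the transition state, and it pictured C8-S9 as long and barely started. It reasoned that the natural length of a carbon-sulfur bond should add to that long distance. The forecaster reasoned that the frontier orbital gap should be small, and it reasoned that the barrier should be low as well. It argued that a step releasing energy should have its transition state toward the reactant side, and it concluded that the transition state would be early.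

As drawn, from left to right, this step is a 1,3-dipolar cycloaddition of a diazo compound to an isothiocyanate. This way round at the carbon-sulfur double bond is computed here as a rival to the others; whether partners of these two kinds take it in an experiment is not said here. Partner A is `[CH2:8]=[N+:3]=[N-:7]`, which bears N3, N7 and C8, and partner B is `CC(=O)N=[C:6]=[S:9]`, which bears C6 and S9.

The drawn structures settle what has to change. Partner A is a chain of three atoms, C8, N3 and N7, with the formal plus charge on N3 and the formal minus charge on N7. In partner B, C6 is doubly bonded to S9 and to the nitrogen that bears the acetyl group. The product has a ring of five atoms: C6, N7, N3, C8 and S9. Two bonds form, C8-S9 and N7-C6. C8-N3 drops to a single bond, and S9-C6 drops to a single bond. The double bond from C6 to the acetyl-bearing nitrogen stays outside the ring.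

The optimised saddle point has a single imaginary frequency of 458i cm-1, and the path runs in one stage. The drawn ring gives the end point for the two new bonds: the path finishes with a C8-S9 distance of 1.83 Å at the product end of the path and an N7-C6 distance of 1.46 Å. At the saddle point the carbon-sulfur contact shows a C8-S9 distance of 2.43 Å at the transition state. The forecast of 2.75 Å for C8-S9 is 0.32 Å longer than the calculated value. The carbon-nitrogen contact in the same structure shows an N7-C6 distance of 2.07 Å. The forecast of 2.00 Å for N7-C6 is 0.07 Å shorter than the calculated value and counts as a hit.

Lengths alone leave the position on the path open, and bond orders come next. By bond order is meant the Wiberg bond order in the IAO basis, by charge the IAO charge, at B3LYP-D3(BJ)/def2-SVP. The bond order of C8-S9 at the transition state, 0.39, and that of N7-C6, 0.38, are about the same. By this measure, the forecaster's guess that C8-S9 would lag behind N7-C6 does not hold. The bonds that stand on the other side of the change carry C8-N3 with a bond order of 1.35 at the transition state, S9-C6 with a bond order of 1.56 and N3-N7 with a bond order of 2.20. The saddle point also has a synchronicity of 0.98 at the transition state. The two forming bonds have made 39% of their change in bond order on average at the transition state. The blind forecast that the transition state would be early holds: the transition state is early.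

Now the frontier orbitals and the charges. The gap from the HOMO of partner A to the LUMO of partner B at B3LYP-D3(BJ)/def2-SVP, 4.3 eV, is smaller than the gap from the HOMO of partner B to the LUMO of partner A at B3LYP-D3(BJ)/def2-SVP, 6.1 eV. At the saddle point, partner A has given up 0.16 e of charge at the transition state, and partner B has taken up 0.16 e of charge at the transition state.

The last question is the height of the barrier. Barriers are counted from the complex of the two partners; unless something else is named they are given in electronic energy, in the gas phase, at ωB97M-V/def2-TZVP//B3LYP-D3(BJ)/def2-SVP. The energy of the saddle point can be split into what each partner pays to deform and what the two deformed partners get back from each other. The electronic distortion energy of partner B at B3LYP-D3(BJ)/def2-SVP in the gas phase, 16.3 kcal/mol, is smaller than that of partner A, 21.5 kcal/mol. In this split, the 21.5 kcal/mol of electronic energy to distort partner A, the 16.3 kcal/mol of electronic energy to distort partner B and the electronic interaction energy of -18.7 kcal/mol between them add up to the barrier of 19.1 kcal/mol in electronic energy above the separated molecules at B3LYP-D3(BJ)/def2-SVP in the gas phase. For the whole step the calculation has a reaction energy in electronic energy between the minima at the two ends of the path at ωB97M-V/def2-TZVP//B3LYP-D3(BJ)/def2-SVP in the gas phase that comes to -16.3 kcal/mol. Another functional places the saddle point at a barrier of 26.2 kcal/mol in electronic energy above the complex of the two partners at M06-2X/6-311+G(d,p)//B3LYP-D3(BJ)/def2-SVP in the gas phase. The answer to the question is a barrier of 25.6 kcal/mol in electronic energy above the complex of the two partners at ωB97M-V/def2-TZVP//B3LYP-D3(BJ)/def2-SVP in the gas phase. The blind forecast of 12.0 kcal/mol for the barrier in electronic energy above the complex of the two partners at ωB97M-V/def2-TZVP//B3LYP-D3(BJ)/def2-SVP in the gas phase lies 13.6 kcal/mol under the calculated value.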